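I start with what the forecaster could see. It had the drawn structures, the list of bonds that change, and the question. It had no energy, no length, no bond order from any calculation.

I look at the same drawing: `c1ccc([C@@H:8]2[CH:9]=[CH:6][CH:2]=[CH:5]2)cc1>>c1ccc([C:8]2=[CH:9][CH:6]=[CH:2][CH2:5]2)cc1`. The reactant is `[CH:6]1=[CH:9][CH:8](c2ccccc2)[CH:5]=[CH:2]1`. A five-membered ring holds two double bonds and one saturated carbon. That carbon is C8. It carries H8 and the phenyl group. C5 is its neighbour in the ring, at the end of the diene. In the product, `[CH:6]1=[CH:2][CH2:5][C:8](c2ccccc2)=[CH:9]1`, the hydrogen sits on C5. So H8-C8 breaks and H8-C5 forms. The double bonds move round the ring. C8-C9 rises to a double bond. C6-C2 rises to a double bond. C9-C6 drops to a single bond. C2-C5 drops to a single bond. C8 ends up inside the new diene, still bonded to the phenyl group.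

Now the forecaster's reasoning. The forecaster pictured a hydrogen shift without any intermediate. It expected H8 to be bridged between C8 and C5 at the top of the path. Both partial bonds should be stretched beyond a normal bond from carbon to hydrogen. The forecaster reasoned that the phenyl group would conjugate with the new diene in the product, so the product should be the more stable side. It thought that the phenyl group could also spread density building up at C8 in the bridged arrangement. The barrier should therefore lie somewhat below what it would assign to the unsubstituted ring. The forecaster argued that an exothermic step should keep H8-C8 a little shorter than H8-C5. The forecaster judged that asymmetry mild, and it guessed a central transition state.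

I turn to the calculation, geometry to begin with. How does the path run? The path runs in one stage. The saddle point has a single imaginary frequency of 1172i cm-1. There the calculation gives H8-C5 at 1.34 Å and H8-C8 at 1.29 Å at the transition state. For reference, it gives H8-C8 measuring 1.11 Å at the reactant end of the path and H8-C5 measuring 1.11 Å at the product end of the path.

Next I ask how far the bonds have changed. A convention is needed here: the bond orders are of Wiberg's kind, in the IAO basis and the charges are IAO charges, at B3LYP-D3(BJ)/def2-SVP. The calculation gives H8-C8 with a bond order of 0.46 at the transition state and H8-C5 with a bond order of 0.41. On the average of the pair, the two forming and breaking bonds have made 47% of their change in bond order on average. The ring bonds I take in turn. The calculation gives C8-C9 with a bond order of 1.30 and C9-C6 with a bond order of 1.49. It also gives C6-C2 with a bond order of 1.42 and C2-C5 with a bond order of 1.40. What of the migrating hydrogen itself? The calculation gives a charge of 0.15 e on H8 at the reactant end of the path and a charge of 0.25 e on H8 at the transition state.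

Now the energies. The convention comes once: what follows is electronic energy at ωB97M-V/def2-TZVP on geometries from B3LYP-D3(BJ)/def2-SVP in the gas phase wherever nothing else is named, with each barrier counted from the reactant at its lowest located minimum. The climb comes out of the calculation as a barrier of 24.0 kcal/mol in electronic energy above the reactant at its lowest located minimum at ωB97M-V/def2-TZVP//B3LYP-D3(BJ)/def2-SVP in the gas phase. Across the step the calculation gives a reaction energy of -5.0 kcal/mol in electronic energy between the separate, relaxed molecules of the two sides at ωB97M-V/def2-TZVP//B3LYP-D3(BJ)/def2-SVP in the gas phase. I also check the medium: going from the gas phase to the SMD (solvation model based on density) continuum model of toluene at B3LYP-D3(BJ)/def2-SVP, in electronic energy, moves the barrier by 0.8 kcal/mol, which counts as about the same.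

That leaves the guesses, one by one. On the height of the climb: the blind forecast of 23.0 kcal/mol for the barrier in electronic energy above the reactant at its lowest located minimum at ωB97M-V/def2-TZVP//B3LYP-D3(BJ)/def2-SVP in the gas phase came out 1.0 kcal/mol too low, which counts as a hit. On the forming bond: the blind forecast of 1.47 Å for H8-C5 at the transition state came out 0.13 Å too long, which counts as a hit. On the breaking bond: the forecast of 1.42 Å for H8-C8 came out 0.13 Å too long, which counts as a hit. On the look of the saddle point: the blind forecast that the transition state would be central holds: this is a central transition state.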